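The opening thought on seeing `[CH2:1]=[CH:5][CH:4]=[O:3].CCO[CH:6]=[C:8](C)C>>CCO[C@H:6]1[O:3][CH:4]=[CH:5][CH2:1][C:8]1(C)C` is of a chain of four atoms, O3, C4, C5 and C1, meeting a pair of atoms, C6 and C8. The step drawn here, read from left to right, is a hetero-Diels-Alder reaction of a heterodiene with an alkene. Partner A is `[CH2:1]=[CH:5][CH:4]=[O:3]`, which bears C1, O3, C4 and C5, and partner B is `CCO[CH:6]=[C:8](C)C`, which bears C6 and C8. Read the drawing plainly, the way any scheme on a board gets read. Two bonds form, C1-C8 and O3-C6. C4-O3 drops to a single bond, C8-C6 drops to a single bond, C1-C5 drops to a single bond, and C5-C4 rises to a double bond. The product is a six-membered ring holding one oxygen atom. The ethoxy group stays on C6, next to O3 in the ring, and the two methyl groups stay on C8.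

The forecaster reasoned that the carbonyl group would make partner A the electron-poor side. It reasoned that the ethoxy group on C6 would push electron density onto C8. The forecaster expected C8 to attack C1 as the nucleophilic end. It thought that negative charge would gather on O3 and positive charge on C6. The ethoxy group should stabilise that positive charge. The forecaster concluded that this charge separation would not need the second bond to be far along. From the structures one would expect C1-C8 to be well advanced at the transition state and O3-C6 to be much longer. The forecaster argued that the two methyl groups on C8 would stretch C1-C8 slightly. With both bonds long, the transition state should lie early on the path. The forecaster judged that a simple unsaturated aldehyde and this alkene would need a fair push with no catalyst present. It reasoned that counting from the complex would add the association energy lost on the way up. It guessed a figure for the barrier and one for each length.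

Now to the optimised structures, starting with the carbon-carbon bond that joins C1 to C8. In the finished ring the calculation has C1-C8 at 1.55 Å at the product end of the path. The structure at the top of the pass has C1-C8 at 1.92 Å at the transition state. The forecast of 2.15 Å for C1-C8 was 0.23 Å too long.

The carbon-oxygen bond joining O3 to C6 gets the same treatment. Its finished form is O3-C6 at 1.43 Å at the product end of the path. The structure at the top of the pass has O3-C6 at 2.50 Å at the transition state. The forecast of 2.70 Å for O3-C6 was 0.20 Å too long.

A length alone is a rough gauge for a chemist used to drawing bonds as lines, and a second measure helps. By bond order is meant the Wiberg bond order in the IAO basis, by charge the IAO charge, at B3LYP-D3(BJ)/def2-SVP. Set side by side, the two new bonds give a bond order of 0.54 for C1-C8 at the transition state and a bond order of 0.16 for O3-C6. Put as a share of the whole journey, C1-C8 has covered 55% of the way to its product bond order. For the oxygen end, O3-C6 has covered 17% of the way to its product bond order. The two forming bonds have made 36% of their change in bond order on average. On the place of the saddle point along the path, the blind forecast that the transition state would be early holds: the saddle point is early. A look at the whole path adds two facts. Along the path the bonds change in one stage, and along the path O3-C6 lags behind C1-C8.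

Turn then to the bonds already present in the two partners. Partner A carries a bond order of 1.33 for C1-C5 at the transition state, a bond order of 1.37 for C5-C4 and a bond order of 1.53 for C4-O3. Partner B carries a bond order of 1.31 for C8-C6. Charge crosses the gap between the two molecules as well. Partner A has taken up 0.35 e of charge at the transition state, and partner B has given up 0.35 e of charge at the transition state.

What a synthetic chemist wants last is the height of the climb. Unless something else is named, an energy here is an electronic energy at ωB97M-V/def2-TZVP on geometries from B3LYP-D3(BJ)/def2-SVP in the gas phase and a barrier is counted from the complex of the two partners. The ring closure as a whole comes to a reaction energy of -32.4 kcal/mol in electronic energy between the minima at the two ends of the path at ωB97M-V/def2-TZVP//B3LYP-D3(BJ)/def2-SVP in the gas phase. The medium gets a quick check next. Going from the gas phase to the SMD (solvation model based on density) continuum model of acetonitrile at B3LYP-D3(BJ)/def2-SVP, in electronic energy, moves the barrier, counted from the separated molecules, by 0.2 kcal/mol: the two values count as about the same. Going from the gas phase to the SMD (solvation model based on density) continuum model of toluene at B3LYP-D3(BJ)/def2-SVP, in electronic energy, moves the barrier, counted from the separated molecules, by 0.5 kcal/mol: the two values count as about the same. Last comes the choice of method. One set of structures, the saddle point and the minima on both sides as optimised at B3LYP-D3(BJ)/def2-SVP, gives a barrier in electronic energy above the complex of the two partners in the gas phase of 16.7 kcal/mol at B3LYP-D3(BJ)/def2-SVP, 19.1 kcal/mol at B3LYP/6-31G(d), 19.8 kcal/mol at M06-2X/def2-TZVP, 14.9 kcal/mol at PBE0-D3(BJ)/def2-TZVP and 20.2 kcal/mol at ωB97M-V/def2-TZVP. The blind forecast of 20.0 kcal/mol for the barrier in electronic energy above the complex of the two partners at ωB97M-V/def2-TZVP//B3LYP-D3(BJ)/def2-SVP in the gas phase was 0.2 kcal/mol too low, which counts as a hit.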